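Look at the reaction as drawn: `Cc1ccc([N+:6]([BH-:4](C)C)=[CH2:5])cc1>>Cc1ccc([N:6]([B:4](C)C)[CH3:5])cc1`. What sits on the reacting atoms? B4 carries two methyl groups and H4, and it bears the formal negative charge. N6 bears the formal positive charge and is bonded to B4, to C5 and to a benzene ring that has a methyl group on the carbon opposite N6. C5 is a methylene end with two hydrogens, joined to N6 by a double bond. As drawn, from left to right, this step is a hydride shift from boron to carbon in the Lewis adduct of a borane and an imine. The step starts from the Lewis adduct of the borane and the imine, and the B-N bond stays; the saddle point and the path are computed here for that adduct alone, in the gas phase. Which bonds change, then, and between which atoms? B4-H4 breaks and H4-C5 forms, while C5-N6 drops to a single bond. And what is new in the product? C5 has become a methyl group on N6, with the former H4 as its third hydrogen. B4 has three neighbours, its two methyl groups and N6, and both B4 and N6 are formally neutral. The two barriers told here count from the reactant at its lowest located minimum; in this class one molecule passes through the saddle point; all at B3LYP-D3(BJ)/def2-SVP in the gas phase, the geometries and harmonic frequencies too. To the electronic barrier is added the change in zero-point energy, the energy that a molecule's vibrations keep even at absolute zero. This step's barrier is 25.6 kcal/mol in electronic energy and 23.9 kcal/mol with zero-point energy: a correction of -1.7 kcal/mol. Among 108 steps of this class the correction runs from -1.7 kcal/mol to -0.9 kcal/mol in four cases of five, with -1.4 kcal/mol as its median; the step told here lies at the lower end of that range. On a further step of the class take 1.4 kcal/mol off the electronic barrier and keep a margin of 0.5 kcal/mol: that held in at least four of five counted steps. For this step the median correction gives 24.2 kcal/mol, the computed barrier 23.9 kcal/mol: a gap of 0.3 kcal/mol, inside the margin.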